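The bonds to be made in `CC(=O)[N-:9][N+:8](C)=[CH2:4].c1coc([C:7]#[CH:1])c1>>CC(=O)[N:9]1[N:8](C)[CH2:4][CH:1]=[C:7]1c1ccco1` are C4-C1 and N9-C7, and the drawing marks none between two atoms as broken. As drawn, from left to right, this step is a 1,3-dipolar cycloaddition of an azomethine imine to an alkyne. On the left stands `[CH2:4]=[N+:8](C)[N-:9]C(C)=O`, a neutral molecule with two formal charges: N9 is negative and carries an acetyl group, while N8 is positive, carries a methyl group and is double-bonded to the methylene carbon C4. Its partner, `[CH:1]#[C:7]c1ccco1`, is a terminal alkyne: C1 bears a hydrogen and is triple-bonded to C7, and C7 is attached to the furan ring at the ring carbon next to the ring oxygen. On the right stands the one product, `CC(=O)[N:9]1[C:7](c2ccco2)=[CH:1][CH2:4][N:8]1C`, which has no formal charges. Of the two alkyne carbons, C7, the one bearing the furan ring, takes N9 as its new partner, and C1, the one bearing hydrogen, takes the methylene carbon C4. The new bonds close a five-membered ring of N9, N8, C4, C1 and C7, in which the two nitrogens are neighbours. C4-N8 drops to a single bond. C1-C7 is a double bond in the product. Both levels are run on one set of geometries, from B3LYP-D3(BJ)/def2-SVP; reaction energies are differences between the separate, relaxed molecules of the two sides; electronic energies in the gas phase are used throughout. At B3LYP-D3(BJ)/def2-SVP this step's reaction energy is -64.4 kcal/mol; at ωB97M-V/def2-TZVP it is -63.0 kcal/mol, a shift of +1.4 kcal/mol. For this class (448 counted steps), the median shift is +1.9 kcal/mol, with eight of ten between +0.8 kcal/mol and +3.0 kcal/mol; not among those counted, this step lies inside that span. With a further step of this class in hand, the class's rule gives that step's reaction energy at ωB97M-V/def2-TZVP as the one at B3LYP-D3(BJ)/def2-SVP plus 1.9 kcal/mol, allowing 1.1 kcal/mol, as far as that span reaches from the median; the margin tells how well the one level can stand in for the other in this class, not how accurate either is; a margin of more than half the median (1.1 kcal/mol on 1.9 kcal/mol) leaves the sign of the shift settled in eight cases of ten and its size open between +0.8 kcal/mol and +3.0 kcal/mol: what carries over is which way, not how far. Applied to this step, the rule turns -64.4 kcal/mol into -62.5 kcal/mol (plus 1.9 kcal/mol); at ωB97M-V/def2-TZVP the calculation gives -63.0 kcal/mol, 0.5 kcal/mol away, inside the margin; if the 1.9 kcal/mol is left out, the gap comes to 1.4 kcal/mol.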